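In `C=CC[N:4]=[N+:3]=[N-:5].c1coc(C[C:8]#[CH:1])n1>>C=CC[n:4]1[n:3][n:5][c:8](Cc2ncco2)[cH:1]1`, an allyl group sits on N4 at one end of the azide, and a methylene group carrying an oxazole ring sits on C8 of the alkyne. As drawn, from left to right, this step is a 1,3-dipolar cycloaddition of an azide to an alkyne. The azide `C=CC[N:4]=[N+:3]=[N-:5]` is a chain of three nitrogen atoms: N4 is bonded to the allyl carbon, N3 in the middle carries the formal positive charge, and the terminal N5 carries the formal negative charge. The alkyne `[CH:1]#[C:8]Cc1ncco1` has a terminal carbon, C1, which bears a hydrogen, and an internal carbon, C8. Its oxazole ring is attached through the carbon between the ring oxygen and the ring nitrogen. Two bonds form: N4-C1 joins the substituted azide nitrogen to the hydrogen-bearing alkyne carbon, and N5-C8 joins the terminal azide nitrogen to the substituted alkyne carbon. The product `C=CC[n:4]1[cH:1][c:8](Cc2ncco2)[n:5][n:3]1` is a triazole with five ring atoms in the order N4, N3, N5, C8, C1, and C1 stands between the two ring atoms that bear substituents. N4-N3 and N3-N5 are drawn double in the azide, C1-C8 is drawn triple in the alkyne, and each is a ring bond of the product. A solvent model enters by single points alone, on the geometries optimised in the gas phase; the level is B3LYP-D3(BJ)/def2-SVP throughout, and the kind of energy is electronic; barriers are heights above the separated molecules. In the gas phase this step's barrier is 12.0 kcal/mol; in a conductor-like polarizable continuum model of toluene it is 13.4 kcal/mol; the shift with the change of medium is +1.4 kcal/mol. Looking at all 486 counted steps of this class, the median shift of the barrier is +1.1 kcal/mol; eight of ten lie between +0.6 kcal/mol and +1.7 kcal/mol; this step, itself counted, lies within that span. As for a further step of this class, the class's rule gives that step's barrier in the conductor-like model of toluene as the one in the gas phase plus 1.1 kcal/mol, in most cases within 0.6 kcal/mol (so far does the span reach from its median); the margin tells how well the one medium's barrier can stand in for the other's, nothing on the continuum model's accuracy; at 0.6 kcal/mol the margin is over half of the median's 1.1 kcal/mol: the rule says which way the barrier shifts rather than how far. This step's barrier by the rule is 12.0 kcal/mol plus 1.1 kcal/mol, which is 13.1 kcal/mol; the barrier computed in the conductor-like model of toluene is 13.4 kcal/mol, and that leaves 0.3 kcal/mol, inside the margin; without the 1.1 kcal/mol of the rule the gap is 1.4 kcal/mol.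

How often such an estimate holds was counted on some computed cases of the class; for further cases it may hold less often.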